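Let us put the two partners on the board as drawn: `o1[cH:9][cH:8][cH:2][cH:5]1` and `FC(F)(F)/[N:3]=[CH:1]/c1ccccc1`. Start with the furan ring, the diene of this pairing. Its oxygen is bonded to C9 and to C5, and each of these two carbons carries one hydrogen. C8 and C2 complete the ring between them, with one hydrogen on each. Now the open-chain partner. N3 bears the trifluoromethyl group, C1 bears the phenyl group and one hydrogen, and a double bond joins N3 to C1.

The whole change, drawn with labels, is `o1[cH:9][cH:8][cH:2][cH:5]1.FC(F)(F)/[N:3]=[CH:1]/c1ccccc1>>FC(F)(F)[N:3]1[C@H:5]2O[C@H:9]([CH:8]=[CH:2]2)[C@@H:1]1c1ccccc1`. We read two new bonds from it: C9-C1 forms and C5-N3 forms. In the drawing, C8-C2 rises to a double bond and C1-N3 drops to a single bond. The oxygen stays bonded to both C9 and C5, and it becomes a bridge across the new ring. At the transition state, the reacting atoms C9, C8, C2, C5, N3 and C1 make a ring of six atoms.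

Where is the fork, then? Both paths make the same two bonds from the same two molecules, and they go by two names, endo and exo, with the phenyl group as the reference group. The endo path ends in `FC(F)(F)[N:3]1[C@@H:5]2[CH:2]=[CH:8][C@@H:9](O2)[C@@H:1]1c1ccccc1` and the exo path in `FC(F)(F)[N:3]1[C@@H:5]2[CH:2]=[CH:8][C@@H:9](O2)[C@H:1]1c1ccccc1`. The two drawings differ at C1 alone.

The forecaster reasoned that a phenyl ring on the endo path would make contact with the diene. The forecaster expected that the two barriers would lie close, with the endo path slightly below the exo path. Unless something else is named, an energy here is an electronic energy at ωB97M-V/def2-TZVP on geometries from B3LYP-D3(BJ)/def2-SVP in the gas phase and a barrier is counted from the separated molecules. The blind forecast that the endo path would have the lower barrier does not hold: the barrier in electronic energy above the separated molecules at ωB97M-V/def2-TZVP//B3LYP-D3(BJ)/def2-SVP in the gas phase on the endo path, 24.3 kcal/mol, is higher than that on the exo path, 22.1 kcal/mol. Now the size of the gap. The blind forecast of 1.5 kcal/mol for the gap by which the endo path would lie below the other, both barriers taken in electronic energy above the separated molecules at ωB97M-V/def2-TZVP//B3LYP-D3(BJ)/def2-SVP in the gas phase, came out 3.7 kcal/mol too large.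

With those heights on the board, we walk to each saddle point and read the two forming bonds. Bond orders are Wiberg bond orders in the IAO basis, at B3LYP-D3(BJ)/def2-SVP. On the endo path, the optimised structure has lengths of 1.90 Å for C9-C1 and 2.17 Å for C5-N3 at the endo transition state. C9-C1 has covered 61% of the way to its product bond order, and C5-N3 has covered 38% of the way to its product bond order. At the endo transition state, C9-C1 is further along than C5-N3. We move our pen to the exo path, where the computed structure has lengths of 1.95 Å for C9-C1 and 2.05 Å for C5-N3 at the exo transition state. C9-C1 has covered 59% of the way to its product bond order, and C5-N3 has covered 44% of the way to its product bond order. Where do these two saddle points sit on their paths? The transition state is central in both paths.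

Let us now write the verdict on the board. The exo path is favoured over the endo path, of the paths computed. In the calculation, the barrier in electronic energy above the separated molecules at ωB97M-V/def2-TZVP//B3LYP-D3(BJ)/def2-SVP in the gas phase of the endo path lies 2.2 kcal/mol above that of the exo path.

Where do the two saddle points differ? We take one bond at a time. For the bond at C1, C9-C1 at the endo transition state, 1.90 Å, is shorter than that bond at the exo transition state, 1.95 Å, and the share of its change in bond order that C9-C1 has made at the exo transition state, 59%, and that at the endo transition state, 61%, are about the same. Turning to the bond at N3, C5-N3 at the exo transition state, 2.05 Å, is shorter than that bond at the endo transition state, 2.17 Å, and the share of its change in bond order that C5-N3 has made at the exo transition state, 44%, is larger than that at the endo transition state, 38%.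

At the product end of each path, the reaction energy in electronic energy between the separate, relaxed molecules of the two sides at ωB97M-V/def2-TZVP//B3LYP-D3(BJ)/def2-SVP in the gas phase on the exo path, -2.6 kcal/mol, and that on the endo path, -3.4 kcal/mol, are about the same. We can also set down a second pair of barriers, where the barrier in electronic energy above the separated molecules at B3LYP-D3(BJ)/def2-SVP in the gas phase on the exo path, 20.8 kcal/mol, is lower than that on the endo path, 22.9 kcal/mol.

Does the barrier go along with the C5-N3 distance at the transition state?

In this pair the lower barrier in electronic energy above the separated molecules at ωB97M-V/def2-TZVP//B3LYP-D3(BJ)/def2-SVP in the gas phase goes with the shorter C5-N3 distance at the transition state.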